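In `FC(F)/[N:4]=[CH:8]/[CH:1]=[CH:9]\[O:3][SiH3:7]`, an unsubstituted silyl group sits on O3 and a difluoromethyl group sits on N4; the other side of the reaction is `FC(F)[N:4](/[CH:8]=[CH:1]\[CH:9]=[O:3])[SiH3:7]`. As drawn, from left to right, this step is a 1,5-shift of a silyl group from oxygen to nitrogen. The reactant is a silyl enol ether that also holds an imine: O3 is joined to C9, C9 is double-bonded to C1, C1 is singly bonded to C8, and C8 is double-bonded to N4. Each of C9, C1 and C8 bears one hydrogen and no other substituent. The product is an aldehyde with C9 as its carbonyl carbon, and also an enamine, in which N4 carries Si7, the difluoromethyl group and C8. On the product side, N4-Si7 is new and O3-Si7 is gone. C9-O3 rises to a double bond, and C8-C1 rises to a double bond. C1-C9 drops to a single bond, and N4-C8 drops to a single bond. Electronic energies in the gas phase are used throughout; the geometries come from B3LYP-D3(BJ)/def2-SVP and stay the same at both levels; each reaction energy is taken between the reactant and the product, each at its lowest located minimum. The reaction energy of this step is 0.0 kcal/mol at M06-2X/def2-TZVP, -1.6 kcal/mol at ωB97M-V/def2-TZVP; that is a shift of -1.6 kcal/mol. For this class (66 counted steps), the shift has its median at -1.4 kcal/mol; -2.1 kcal/mol to -0.7 kcal/mol holds eight of ten; this step is among those counted and lies inside that span. On a further step of the class, take 1.4 kcal/mol off the value at M06-2X/def2-TZVP, and the result estimates that step's reaction energy at ωB97M-V/def2-TZVP, allowing 0.7 kcal/mol, as far as that span reaches from the median; that margin is on the change of level alone. This step by the rule: 0.0 kcal/mol less 1.4 kcal/mol comes to -1.4 kcal/mol; the calculation at ωB97M-V/def2-TZVP has -1.6 kcal/mol, 0.2 kcal/mol away, inside the margin.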